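Starting from `CN1[CH2:6][CH:1]=[C:9](C[Si](C)(C)C)[CH2:7]1>>Cn1[cH:6][cH:1][c:9](C[Si](C)(C)C)[cH:7]1.[H][H]`, the bonds to account for: H6-H7 forms, H6-C6 breaks, C7-H7 breaks. As drawn, from left to right, this step is a loss of dihydrogen from a five-membered ring (a 1,4-elimination across the ring).

The left side is one molecule: a five-membered ring of four carbons and one nitrogen, with a methyl group on the nitrogen. That nitrogen is bonded to both C6 and C7, the two carbons that each give up a hydrogen. C6 carries H6 and a second hydrogen; C7 carries H7 and a second hydrogen. Between them lie C1 and C9, joined by the ring's one double bond. C1 bears one hydrogen, and C9 bears a trimethylsilylmethyl group: a methylene linked to a silicon with three methyl groups. The right side is two molecules. One is dihydrogen. The other is a pyrrole with a methyl group on nitrogen and the trimethylsilylmethyl group on C9, its ring holding two double bonds. C6-C1 rises to a double bond. C9-C7 rises to a double bond. C1-C9 drops to a single bond. C6 and C7 end with one hydrogen each.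

One set of geometries, optimised at B3LYP-D3(BJ)/def2-SVP, serves both levels; the energies are electronic, in the gas phase; a reaction energy is the difference between the separate, relaxed molecules of the two sides. This step's reaction energy is 4.1 kcal/mol at B3LYP/def2-SVP and 6.4 kcal/mol at B3LYP-D3(BJ)/def2-SVP; the shift is +2.3 kcal/mol. Over 210 counted steps of this class, the shift has its median at +1.7 kcal/mol; +1.4 kcal/mol to +2.1 kcal/mol holds eight of ten; this step is among those counted and lies over that span. For a further step of this class, its reaction energy at B3LYP/def2-SVP plus 1.7 kcal/mol stands for the one at B3LYP-D3(BJ)/def2-SVP, with a margin of 0.4 kcal/mol (how far the span above reaches from its median); it is the shift's spread that the margin measures: how near either level comes to the true value is another matter. This step by the rule: 4.1 kcal/mol plus 1.7 kcal/mol comes to 5.8 kcal/mol; the calculation at B3LYP-D3(BJ)/def2-SVP has 6.4 kcal/mol; the difference, 0.6 kcal/mol, is outside the margin.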